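What happens to the atoms in this step, `O=C1CC[N+:8](=[CH2:9])[N-:3]1.C/[CH:1]=[CH:7]\CC#N>>C[C@@H:1]1[CH2:9][N:8]2CCC(=O)[N:3]2[C@@H:7]1CC#N`, and what barrier does the calculation give it?

Two bonds have to be made, C9-C1 and N3-C7, while C9-N8 drops to a single bond and C1-C7 drops to a single bond. The step drawn here, read from left to right, is a 1,3-dipolar cycloaddition of an azomethine imine to an alkene. The dipole `[CH2:9]=[N+:8]1CCC(=O)[N-:3]1` is a five-membered ring of N3, N8, two methylene carbons and a carbonyl carbon. N8 carries the formal positive charge and a double bond to C9, a methylene carbon outside the ring. N3 carries the formal negative charge and is bonded to N8 and to the carbonyl carbon. The alkene `C/[CH:1]=[CH:7]\CC#N` is drawn cis: C1 bears a methyl group and C7 a cyanomethyl group. The product `C[C@@H:1]1[CH2:9][N:8]2CCC(=O)[N:3]2[C@@H:7]1CC#N` has a new five-membered ring of C1, C9, N8, N3 and C7, fused to the old ring through the two nitrogens. Both nitrogens are neutral, C9 is a ring methylene, and C1 and C7 are saturated ring carbons with one hydrogen each.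

Electronic energies in the gas phase, barriers from the separated molecules; both levels on geometries from B3LYP-D3(BJ)/def2-SVP. The transition state computed for this step is the endo one; the exo one lies lower in energy. -12.6 kcal/mol: by so much this step's barrier moves from B3LYP/def2-SVP, 15.2 kcal/mol, to B3LYP-D3(BJ)/def2-SVP, 2.6 kcal/mol. The moves of 339 steps computed alike in its class have the median -9.6 kcal/mol; eight of ten of those steps lie between -10.8 kcal/mol and -8.3 kcal/mol: this step lies under the lower end of that span. A next step of this class computed alike: its barrier at B3LYP/def2-SVP plus the class's median, give or take 1.3 kcal/mol, is what to expect at B3LYP-D3(BJ)/def2-SVP: it held in eight of ten or more of these steps. By themselves this step's two barriers differ by 12.6 kcal/mol; adding the median gives 5.6 kcal/mol and leaves 3.0 kcal/mol: outside the allowance. This step is one of the 339 steps counted.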